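Question: how high is the barrier of the step `Cn1cc[n:8]c1.C=C[CH2:4][Cl:2]>>C=C[CH2:4][n+:8]1ccn(C)c1.[Cl-:2]`, and where on the path does its transition state lie?

The forecaster could see the two reacting structures, the bonds that change, the level of theory and the medium; it could see no number of the calculation. As drawn, from left to right, this step is a Menshutkin-type alkylation of an azine or azole at nitrogen by an alkyl halide. Partner A is `Cn1cc[n:8]c1`, which bears N8, and partner B is `C=C[CH2:4][Cl:2]`, which bears Cl2 and C4. The ring of partner A is five-membered and holds two nitrogens, one of which bears a methyl group. Partner B is a three-carbon chain with a terminal double bond at one end and chlorine at the other. N8 is the ring nitrogen that bears no methyl group, and C4 is the methylene carbon that carries the chlorine beside the vinyl group. As drawn, N8-C4 forms and C4-Cl2 breaks, and two neutral molecules become a cation and a chloride anion.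

The forecaster reasoned that the vinyl group would lower the barrier against a simple alkyl chloride, because a p orbital developing on C4 would overlap with the double bond. It reasoned that the methyl on the other nitrogen would make N8 somewhat more nucleophilic, and that the positive charge of the product would spread over both nitrogens. The forecaster argued that the step would still demand some charge separation before the polar medium could compensate. From these points the forecaster inferred a value for the barrier. The forecaster pictured a fairly symmetric saddle point for a neutral nitrogen attacking a primary allylic carbon. It reasoned that the carbon-chlorine bond would be stretched substantially and that the nitrogen-carbon bond would be partly formed. It concluded that the transition state would be central, with bond making and bond breaking equally far along.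

Now to the calculation. The setting, unless another is named: electronic energy, ωB97M-V/def2-TZVP//B3LYP-D3(BJ)/ma-def2-SVP (with p functions on hydrogen), a conductor-like polarizable continuum model of acetonitrile, with a barrier measured from the separated molecules; the geometries were optimised in that medium too. The calculation gives a 17.5 kcal/mol barrier in electronic energy above the separated molecules at ωB97M-V/def2-TZVP//B3LYP-D3(BJ)/ma-def2-SVP (with p functions on hydrogen) in a conductor-like polarizable continuum model of acetonitrile. The blind forecast of 22.0 kcal/mol for the barrier in electronic energy above the separated molecules at ωB97M-V/def2-TZVP//B3LYP-D3(BJ)/ma-def2-SVP (with p functions on hydrogen) in a conductor-like polarizable continuum model of acetonitrile was 4.5 kcal/mol too high. The step as a whole comes out at a reaction energy of -15.7 kcal/mol in electronic energy between the separate, relaxed molecules of the two sides at ωB97M-V/def2-TZVP//B3LYP-D3(BJ)/ma-def2-SVP (with p functions on hydrogen) in a conductor-like polarizable continuum model of acetonitrile.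

The saddle point has a single imaginary frequency of 358i cm-1, and the path has a single stage. N8-C4 makes up 46% of the stretching of the two forming and breaking bonds in the imaginary mode, and C4-Cl2 makes up 54% of the stretching of the two forming and breaking bonds in the imaginary mode. Partner B enters with C4-Cl2 at 1.85 Å at the reactant end of the path. The optimised structure has C4-Cl2 at 2.36 Å at the transition state. The forecast of 2.40 Å for C4-Cl2 was 0.04 Å too long, which counts as a hit. On the nitrogen side, the same structure has N8-C4 at 2.30 Å. The forecast of 2.10 Å for N8-C4 was 0.20 Å too short. The cation carries N8-C4 at 1.48 Å at the product end of the path.

Charges are IAO charges and bond orders are Wiberg bond orders in the IAO basis, at B3LYP-D3(BJ)/ma-def2-SVP (with p functions on hydrogen). For the frontier orbitals of the two partners, the gap from the HOMO of partner A to the LUMO of partner B at B3LYP-D3(BJ)/ma-def2-SVP (with p functions on hydrogen), 5.6 eV, is smaller than the gap from the HOMO of partner B to the LUMO of partner A at B3LYP-D3(BJ)/ma-def2-SVP (with p functions on hydrogen), 7.7 eV. Partner A has given up 0.20 e of charge at the transition state, and partner B has taken up 0.20 e of charge at the transition state. Cl2 carries a charge of -0.19 e on Cl2 at the reactant end of the path and then a charge of -0.64 e on Cl2 at the transition state.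

The computed saddle point has a bond order of 0.24 for N8-C4 and a bond order of 0.44 for C4-Cl2. N8-C4 has covered 25% of the way to its product bond order, and C4-Cl2 has covered 53% of the way to its product bond order. C4-Cl2 is further along than N8-C4 at the transition state. By these bond orders, the blind forecast that bond making and bond breaking would be equally far along does not hold. The two forming and breaking bonds have made 39% of their change in bond order on average at the transition state. As to the position of the saddle point on the path, the blind forecast that the transition state would be central does not hold: the saddle point is early.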